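Here is the step we will read today: `C=C/[CH:4]=[N+:7](/C)[CH2-:8].CC[C:6]#[C:2]C>>C=C[C@H:4]1[N:7](C)[CH2:8][C:2](C)=[C:6]1CC`. The forecaster's first thought was that C4 and C8 would not behave alike. As drawn, from left to right, this step is a 1,3-dipolar cycloaddition of an azomethine ylide to an alkyne. Partner A is `C=C/[CH:4]=[N+:7](\[CH2-:8])C`, which bears C4, N7 and C8, and partner B is `C[C:2]#[C:6]CC`, which bears C2 and C6.

What can you read off the drawing before anyone computes a thing? C4 and C8 are the two carbon ends of partner A, and N7 stands between them. N7 carries a methyl group and the formal positive charge. C8 carries two hydrogens and the formal negative charge. C4 carries one hydrogen and the vinyl group. In partner B, C2 carries a methyl group and C6 carries an ethyl group. Two new bonds must form, C4-C6 and C8-C2, and they close a five-membered ring. C4-N7 drops to a single bond in the product, and a double bond remains between C2 and C6.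

Now follow the forecaster from those structures to a set of guesses. Which end of partner A should attack with more force? The forecaster reasoned that C8 should be the most electron-rich end and the most open one. It argued that the vinyl group should draw charge away from C4 and should get in the way of an approaching carbon. The forecaster judged C2 and C6 to be nearly equal electronically. It expected the methyl-bearing C2 to take its bond from C8 with less trouble than the ethyl-bearing C6 would take its bond from C4. The forecaster concluded that C8-C2 should be clearly shorter than C4-C6 at the transition state.

Where along the path should that saddle point sit? The forecaster reasoned that a reactive dipole and a strongly exergonic step should give an early transition state. It expected long forming bonds there.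

And the height of the climb? The forecaster reasoned that an unactivated alkyne with two alkyl groups would make the climb harder. It expected the joining of two molecules into one to add to the free energy. From those arguments it guessed a figure for the barrier.

Now let us turn to the calculation and take the questions one at a time. What kind of path do you have? The path runs in one stage, and the saddle point on it has a single imaginary frequency of 315i cm-1.

How long are the forming bonds at that point? The optimised structure has a C4-C6 distance of 2.60 Å at the transition state. The forecast of 2.45 Å for C4-C6 is 0.15 Å shorter than the calculated value and counts as a hit. Turn now to the second new bond, where the computed geometry has a C8-C2 distance of 2.31 Å. The forecast of 2.22 Å for C8-C2 is 0.09 Å shorter than the calculated value and counts as a hit. For scale, look at the closed ring, with a C4-C6 distance of 1.53 Å at the product end of the path and a C8-C2 distance of 1.51 Å.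

What does the motion across the saddle point look like? C4-C6 makes up 28% of the stretching of the two forming bonds in the imaginary mode, and C8-C2 makes up 72% of the stretching of the two forming bonds in the imaginary mode.

You need one word on the yardstick for the next question: the bond orders are of Wiberg's kind, in the IAO basis and the charges are IAO charges, at B3LYP-D3(BJ)/def2-SVP. How far have the bonds come, then? The forming pair shows C4-C6 with a bond order of 0.17 at the transition state and C8-C2 with a bond order of 0.27. Partner A, at the same point, has C4-N7 with a bond order of 1.27 and N7-C8 with a bond order of 1.32. Partner B has C6-C2 with a bond order of 2.52. C4-C6 has made 17% of its change in bond order, and C8-C2 has made 26% of its change in bond order. On average the two forming bonds stand at 22% of their change in bond order. The blind forecast that the transition state would be early holds: the saddle point is early.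

What about the frontier orbitals of the two molecules? Partner A has the HOMO of partner A at -4.2 eV at B3LYP-D3(BJ)/def2-SVP and the LUMO of partner A at -0.9 eV at B3LYP-D3(BJ)/def2-SVP. Partner B has the HOMO of partner B at -6.7 eV at B3LYP-D3(BJ)/def2-SVP and the LUMO of partner B at 1.2 eV at B3LYP-D3(BJ)/def2-SVP. Which pairing has the wider gap? The gap from the HOMO of partner B to the LUMO of partner A at B3LYP-D3(BJ)/def2-SVP, 5.8 eV, is larger than the gap from the HOMO of partner A to the LUMO of partner B at B3LYP-D3(BJ)/def2-SVP, 5.5 eV.

Energies come next, and here is their convention: what follows is free energy (harmonic, 1 M) at ωB97M-V/def2-TZVP on geometries from B3LYP-D3(BJ)/def2-SVP in the gas phase, with each barrier counted from the separated molecules, wherever nothing else is named. What do the partners pay to reach their shapes at the saddle point? The electronic distortion energy of partner B at B3LYP-D3(BJ)/def2-SVP in the gas phase, 9.6 kcal/mol, is larger than that of partner A, 6.7 kcal/mol. And what do they get back from each other there? The calculation has an electronic interaction energy of -15.0 kcal/mol between the two distorted partners at the transition state at B3LYP-D3(BJ)/def2-SVP in the gas phase.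

Across the whole step, the two sides stand apart by a -62.7 kcal/mol reaction energy at ωB97M-V/def2-TZVP//B3LYP-D3(BJ)/def2-SVP in the gas phase, in free energy (harmonic, 1 M), between the separate, relaxed molecules of the two sides.

So how high is the climb? In the calculation, with the saddle point and the minima on both sides kept as optimised at B3LYP-D3(BJ)/def2-SVP, the barrier in free energy (harmonic, 1 M) above the separated molecules in the gas phase comes to 15.3 kcal/mol at B3LYP-D3(BJ)/def2-SVP, 13.8 kcal/mol at B3LYP-D3(BJ)/6-31G(d), 17.3 kcal/mol at M06-2X/6-311+G(d,p), 17.0 kcal/mol at ωB97X-D/def2-SVP and 17.8 kcal/mol at ωB97M-V/def2-TZVP. The blind forecast of 22.0 kcal/mol for the barrier in free energy (harmonic, 1 M) above the separated molecules at ωB97M-V/def2-TZVP//B3LYP-D3(BJ)/def2-SVP in the gas phase lies 4.2 kcal/mol over the calculated value.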